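`C/C(=N\N)[CH2:8][C:9]#[N:2]`

C8-N2 forms and C8-C9 breaks, as drawn in `C/C(=N\N)[CH2:8][C:9]#[N:2]>>C/C(=N\N)[CH2:8][N+:2]#[C-:9]`. The bonds that change in this step: a carbon-nitrogen bond forms and a carbon-carbon bond breaks; the members of its class, steps that start from one molecule, drawn from two public data sets and recomputed here, share this pattern. In the steps of one class the same bonds change and the same ones share an atom; the members have at most 10 non-hydrogen atoms.

Note to self, on what the molecule is: the reactant is an open-chain hydrazone with seven non-hydrogen atoms. Its hydrazone carbon holds a methyl group, the methylene C8, and a double bond to a nitrogen that carries a terminal amino group. C8 has two hydrogens and stands between the hydrazone carbon and the cyano group. Within the cyano group, C9 has a single bond to C8 and a triple bond to N2. N2 is the terminal atom of that group, with nothing else on it. Every atom of the reactant is neutral as drawn. The two bonds that change share C8, and their other ends, C9 and N2, are bonded to each other. Both of C8's partners in this step therefore belong to one group, and the step attaches that group through its other end. The product is an isomer of the reactant, an isocyanide: in the new bond C8-N2, N2 sits on the methylene carbon and bears a formal positive charge, while C9, now terminal, bears a formal negative charge.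

On geometries from B3LYP-D3(BJ)/def2-SVP throughout: electronic energies in the gas phase, with barriers from the minimum at the reactant end of the path. -3.4 kcal/mol: by so much this step's barrier moves from B3LYP-D3(BJ)/def2-SVP, 61.8 kcal/mol, to ωB97M-V/def2-TZVP, 58.4 kcal/mol. The class's own record, 297 steps computed alike: a median move of -1.9 kcal/mol, eight of ten from -5.2 kcal/mol to +5.7 kcal/mol: this step lies inside that span. The class moves by -1.9 kcal/mol in the median, by less than its allowance; on a single step the median may help or not; for a next step computed alike expect the barrier at ωB97M-V/def2-TZVP within 7.6 kcal/mol of its barrier at B3LYP-D3(BJ)/def2-SVP plus the class's median: in the class itself that held for eight of ten or more of the steps. Two distances for this step: 3.4 kcal/mol between its barriers at B3LYP-D3(BJ)/def2-SVP and at ωB97M-V/def2-TZVP as they stand, 1.5 kcal/mol once the median is added (59.9 kcal/mol): the latter is within the allowance. This step is itself among the 297 steps counted.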